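Take the reaction as drawn and read the groups at its reacting atoms: `[CH:5]#[N+:3][CH2-:8].CCOC(=O)/[CH:1]=[CH:6]/C>>CCOC(=O)[C@H:1]1[CH:5]=[N:3][CH2:8][C@@H:6]1C`. On the left you have two molecules. In `[CH:5]#[N+:3][CH2-:8]` there are three heavy atoms in a row and no substituent beyond hydrogen: C5 bears one hydrogen, N3 stands in the middle with a formal positive charge, and C8 is a methylene end with a formal negative charge. In `CCOC(=O)/[CH:1]=[CH:6]/C` the two alkene carbons are C1 and C6. What sits on them? C1 bears one hydrogen and the ester group, an ethyl ester joined through its carbonyl carbon; C6 bears one hydrogen and a methyl group. The double bond is drawn trans, with ester and methyl on opposite sides.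

The step drawn here, read from left to right, is a 1,3-dipolar cycloaddition of a nitrile ylide to an alkene.

Which atoms meet? Read the labels across the arrow. C5 and C1 are joined in the product, so C5-C1 forms, with the ester-bearing carbon as its partner. C8 and C6 are joined as well, so C8-C6 forms, with the methyl-bearing carbon as its partner. These two new bonds use both ends of the three-atom chain and both carbons of the alkene, and C1-C6 drops to a single bond. What do you get? A five-membered ring of C1, C5, N3, C8 and C6, with no formal charge left on any atom. C5 keeps its hydrogen and now has a double bond to the ring nitrogen; C8 is a ring methylene; C1 keeps the ester group and C6 the methyl group, and each of these two carbons is drawn as a stereocentre.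

Electronic energies in the gas phase, barriers from the separated molecules; both levels on geometries from B3LYP-D3(BJ)/def2-SVP. At B3LYP/def2-SVP this step's barrier is 9.3 kcal/mol, at B3LYP-D3(BJ)/def2-SVP 2.1 kcal/mol: a move by -7.2 kcal/mol. That move has a median of -7.1 kcal/mol in its class (104 steps computed alike) and runs from -8.1 kcal/mol to -6.3 kcal/mol in eight of ten: this step lies inside that span. The barrier at B3LYP/def2-SVP with the class's median added came within 1.0 kcal/mol of the barrier at B3LYP-D3(BJ)/def2-SVP in eight of ten or more of these steps: allow for as much on a next step of the class. This step's own sum, 2.2 kcal/mol, misses its barrier at B3LYP-D3(BJ)/def2-SVP by 0.1 kcal/mol: within the allowance; taken as it is, the barrier at B3LYP/def2-SVP misses that at B3LYP-D3(BJ)/def2-SVP by 7.2 kcal/mol; this step is itself among the 104 steps counted.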